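`C1(C[C@H:3]2c3n(cc(n3)-c3ccccc3)C[CH2:2][N:1]2[C:4](=[O:5])[CH2:6]N)CCCCC1`

An imidazole ring shares an edge with a six-membered ring that contains N1, C2 and C3; the imidazole carries a phenyl ring on one carbon, and a cyclohexane ring hangs from C3 through a methylene link. The structure is `C1(C[C@H:3]2c3n(cc(n3)-c3ccccc3)C[CH2:2][N:1]2[C:4](=[O:5])[CH2:6]N)CCCCC1`. Both geometries and energies rest on OrbMol v2, a neural network potential. N1 is the ring nitrogen that bears the acyl group, and C4 joins it to the carbonyl oxygen O5 and to C6, a methylene carrying a primary amino group. The motion is a turn around the carbon-nitrogen bond in a tertiary amide. The whole aminoacetyl arm swings as a unit against the fused ring system, with O5 and C6 sweeping past the two ring neighbours of N1. C3 is a stereocentre that bears the cyclohexylmethyl group and is bonded to a carbon of the imidazole, whereas C2 is a plain methylene. The drawing leaves several matters open. Which neighbour of N1 faces O5 at each end of the turn? What happens to the C4-N1 bond and to the shape at N1 at the top? How much energy does the passage demand, and does either end lie lower? The potential was trained to match ωB97M-V in def2-TZVPD. The side of O5 is held by C3 at the outset and by C2 at the finish. The torsion angle O5-C4-N1-C2 is about 150° at the outset, 50° at the top and about -25° at the finish. The dihedral angle O5-C4-N1-C3 goes from about 5° at the outset to -75° at the top and to about -160° at the finish. At the top both groups on N1 lean toward O5, one on each face of the carbonyl plane. C4-N1 moves from 1.38 Å at the outset to 1.44 Å at the top and to 1.39 Å at the finish. The sum of the three bond angles at N1 goes from 350° at the outset to about 335° at the top and to 345° at the finish. C4-O5 moves from 1.21 Å at the outset to 1.21 Å at the top and to 1.22 Å at the finish. C4-C6 goes from 1.54 Å through 1.51 Å at the top to 1.53 Å. Barriers count from the starting form, as gas-phase electronic energy. The passage over the top demands an 11.1 kcal/mol barrier. The barrier rests on one initial conformer. The end minus the start is 0.2 kcal/mol, too little to call one the lower. Only one of the two ways over the top was calculated.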